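Student: How close can somebody come to the transition state of this acyl transfer with ring closure, looking at the drawings alone?

Tutor: Let us begin with what the forecaster could see, and what not. It saw the reactant `C=[C:2](C[NH:4][C:8](C)=O)[NH2:1]` and the two products, `C=[C:2]1C[NH:4]1` and `C[C:8](=O)[NH2:1]`. It was told which bonds change, and at which level and in which medium the answer was wanted. It saw no energy, no length and no bond order from the calculation.

Read the drawings yourself before we go on. In the reactant, C2 carries the amino nitrogen N1, a terminal methylene group and a methylene link to N4. N4 in turn carries the acetyl carbon C8. On the product side N1 sits on C8, and N4 is joined to C2 in a ring of three atoms. So N4-C2 forms and C8-N1 forms, while C2-N1 breaks and N4-C8 breaks. The reacting atoms N1, C2, N4 and C8 form a ring of four atoms at the transition state.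

Now the forecast. The forecaster reasoned that all four changes would have to happen in one passage through this small ring, with nothing at hand to help. It expected N1 to give up its conjugation with the neighbouring double bond as it turns toward C8. It thought that N4 would have to give up its amide conjugation to attack C2, and it judged C2 to be a poor partner for a nucleophile. The forecaster argued that the new amide would only pay back the old one, so that the small ring should leave the products above the reactant. From these costs it guessed a barrier. The forecaster inferred that a step of this kind should have a transition state that looks like the products. It therefore expected C2-N1 to be substantially stretched there, and it expected C8-N1 to be already fairly short.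

Then the calculation, one thing after the other. We need a convention for what comes next: energies are given in electronic energy at M06-2X/def2-TZVP//B3LYP-D3(BJ)/def2-SVP in the gas phase, unless something else is named, and a barrier is counted from the minimum at the reactant end of the path. For the climb from the reactant to the saddle point the calculation finds a barrier in electronic energy above the minimum at the reactant end of the path at M06-2X/def2-TZVP//B3LYP-D3(BJ)/def2-SVP in the gas phase that comes to 98.9 kcal/mol. Set against that number, the blind forecast of 58.0 kcal/mol for the barrier in electronic energy above the minimum at the reactant end of the path at M06-2X/def2-TZVP//B3LYP-D3(BJ)/def2-SVP in the gas phase was 40.9 kcal/mol too low. For the whole step it gives a reaction energy of 33.4 kcal/mol in electronic energy between the minima at the two ends of the path at M06-2X/def2-TZVP//B3LYP-D3(BJ)/def2-SVP in the gas phase.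

Next the geometry of the four-atom ring. The bond from N1 to the acetyl carbon is the one to look at now. The optimised saddle point has C8-N1 at 1.52 Å at the transition state, and the same bond ends as C8-N1 at 1.37 Å at the product end of the path. The blind forecast of 1.65 Å for C8-N1 at the transition state was 0.13 Å too long, which counts as a hit.

The bond that N1 gives up starts as C2-N1 at 1.39 Å at the reactant end of the path, and at the saddle point the structure shows C2-N1 at 1.61 Å at the transition state. For this bond, the forecast of 1.95 Å for C2-N1 was 0.34 Å too long. Of the two breaking bonds, N4-C8 at the transition state, 2.30 Å, is longer than C2-N1, 1.61 Å.

What remains is how far the four bonds have come. A word on terms: by bond order is meant the Wiberg bond order in the IAO basis, by charge the IAO charge, at B3LYP-D3(BJ)/def2-SVP. Among the breaking bonds, N4-C8 has made 88% of its change in bond order at the transition state, whereas C2-N1 has made 37% of its change in bond order. Among the forming bonds, C8-N1 has made 70% of its change in bond order, and N4-C2 has made 56% of its change in bond order. In the computed structure, on average the four forming and breaking bonds stand at 63% of their change in bond order. As to where the saddle point lies between the two ends, the blind forecast that the transition state would be late holds: the saddle point is late.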